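`[RhH:3]<-1(<-[C-]#[O+])(<-[P:4](C(C)(C)C)(C(C)(C)C)C(C)(C)C)(<-[CH:2](=[CH2:1]1)Cn1ncc([C@H]2CCCNC2)n1)<-[C-:6]#[O+]`

The piperidine ring, the triazole ring and every ligand on Rh3 apart from the alkene and H3 stay the same on both sides of this step. You asked what this rhodium hydride does next, and here is the step: `[RhH:3]<-1(<-[C-]#[O+])(<-[P:4](C(C)(C)C)(C(C)(C)C)C(C)(C)C)(<-[CH:2](=[CH2:1]1)Cn1ncc([C@H]2CCCNC2)n1)<-[C-:6]#[O+]>>[Rh:3]([C@@H:2](Cn1nc(cn1)[C@@H]1CNCCC1)[CH3:1])(<-[C-]#[O+])(<-[C-:6]#[O+])<-[P:4](C(C)(C)C)(C(C)(C)C)C(C)(C)C`

In kind, the step is an insertion of an alkene into a rhodium-hydrogen bond that gives the branched alkyl. In the starting complex Rh3 bears tri-tert-butylphosphine and two carbon monoxide ligands. Rh3 also carries H3 and holds C1 and C2 side-on, and from C2 a methylene link leads to the triazole ring, which carries the piperidine ring. Both geometries and energies rest on the neural network potential OrbMol v2. In the drawing C1-H3 forms while Rh3-H3 and Rh3-C1 break. This is a single step of the cycle, from a complex treated as already formed. One arrangement of the ligands was computed. The alkene starts turned across the bond from Rh3 to H3 and must line up on the way.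

The forecaster saw a note on the starting form, the drawing and the kind of step, and no number. It took the start for a crowded rhodium hydride with the alkene lying across the path of H3, and it reasoned that the alkene had to turn about its axis to the metal before H3 could reach C1. That turn, it thought, cost energy, as the flow of electrons from rhodium into the alkene weakened and C2 swung towards the phosphine, which put much of the barrier ahead of any bond change. The hydride shift itself looked easy to it, as hydrogen suffered little directional penalty and carbon monoxide left the metal less electron-rich. It then added a charge for the branched placement, which pressed the triazolylmethyl arm against the phosphine in a way the linear path avoided. For the product it pictured a less crowded alkyl, perhaps with a weak agostic contact from the new methyl group, where the new carbon-hydrogen and metal-carbon bonds repaid the losses while the secondary alkyl beside the phosphine hurt, and it settled on modest exothermicity. Its saddle point was compact, with the bond from Rh3 to H3 stretched only a little and H3 still well away from C1, a moderately early transfer.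

OrbMol v2 aims to copy ωB97M-V/def2-TZVPD, and a small network taught at that level on similar steps corrected the electronic energies. Take the energies first. Numbers mean gas-phase electronic energy, counted from the first minimum. The calculation yields an activation barrier of 10.1 kcal/mol. A single initial conformer underlies the barrier. The guess for the barrier, 12.0 kcal/mol, was 1.9 kcal/mol too high. The step ends 5.7 kcal/mol below its start, which leaves 15.8 kcal/mol for the reverse step. For end minus start the forecast stood at -6.0 kcal/mol, 0.3 kcal/mol too low. Zero-point energy is missing from the electronic energies, while a hydrogen moves in this step.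

The bonds to H3 come next. In the first minimum Rh3-H3 is 1.54 Å, at the saddle point 1.61 Å. For Rh3-H3 in the transition state the forecast was 1.67 Å, 0.06 Å too long. At the transition state C1-H3 is 1.55 Å, in the second minimum 1.09 Å. On C1-H3 at the transition state the forecaster gave 1.65 Å, which is 0.10 Å too long.

After those, look at the carbons that Rh3 holds. Rh3-C1 reads 2.26 Å in the transition structure, and Rh3-C2 is 2.20 Å in the transition state. At the transition state C2-C1 measures 1.42 Å; it is 1.39 Å in the first minimum and 1.54 Å in the second minimum.

Last come the ligands that stay on the metal. Rh3-P4 goes from 2.51 Å in the first minimum to 2.41 Å at the saddle point. Rh3-C6 passes from 1.93 Å through 1.98 Å at the saddle to 1.87 Å.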